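`C/[N+:8]([CH2-:5])=[CH:9]/C.C[C:6]#[C:4]C(F)(F)F>>C[N:8]1[CH2:5][C:4](C(F)(F)F)=[C:6](C)[C@@H:9]1C`

`C/[N+:8]([CH2-:5])=[CH:9]/C.CO[C:4]#[C:6]C>>CO[C:4]1=[C:6](C)[C@@H:9](C)[N:8](C)[CH2:5]1`

One class holds both reactions shown: taken from left to right as drawn, either one is a 1,3-dipolar cycloaddition of an azomethine ylide to an alkyne.

The single change between the two reactions is the group on C4: the trifluoromethyl member carries a trifluoromethyl group on that carbon, the methoxy member a methoxy group joined to it through oxygen. On the left-hand side of each reaction stand two molecules. One is the same in both members: an azomethine ylide in which N8 bears a methyl group and a formal positive charge, C5 is a methylene end with a formal negative charge, and C9, which bears a methyl group, is doubly bonded to N8. The other is an alkyne whose triple bond joins C4 to C6, and C6 bears a methyl group. On the right-hand side stands one molecule, a five-membered ring of N8, C5, C4, C6 and C9 with no formal charges. This ring holds two bonds that the left-hand side lacks, C9-C6 and C5-C4, and no bond of the left-hand side is gone in either member. C9-N8 drops to a single bond, and C6-C4 is a double bond in the ring. On both sides the changed group stands on C4 itself, an atom of C6-C4 and of the new bond C5-C4.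

The structures of reactants and products were optimised once, at B3LYP-D3(BJ)/def2-SVP, and both levels use them; gas phase and electronic energy are common to the four reaction energies; which member has the lower, that is the more negative, reaction energy is said only for differences above 1.0 kcal/mol; both reaction energies are defined alike: the difference between the separate, relaxed molecules of the two sides, with the left-hand side subtracted.

At M06-2X/def2-TZVP the trifluoromethyl member shows a reaction energy of -84.6 kcal/mol, the methoxy member one of -86.4 kcal/mol: a difference of 1.8 kcal/mol, and the methoxy member lies lower.

At ωB97M-V/def2-TZVP, -89.6 kcal/mol is computed as the reaction energy of the trifluoromethyl member, -92.4 kcal/mol as that of the methoxy member; the difference comes to 2.8 kcal/mol, and the lower value belongs to the methoxy member.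

Run the methoxy member's reaction forwards and the trifluoromethyl member's backwards, on paper: the energy of that exchange is the methoxy member's reaction energy less the trifluoromethyl member's.

As the level changes, the trifluoromethyl member's reaction energy shifts by -5.0 kcal/mol, the methoxy member's by -6.0 kcal/mol; with its sign, the difference is -1.8 kcal/mol before and -2.8 kcal/mol after the change, 1.0 kcal/mol apart.

From 374 reactions of this class 545 pairs were formed and counted: 0.3 kcal/mol is the median size of a difference's change, 5.4 kcal/mol that of a reaction energy's shift; in eight pairs out of ten the change is 0.9 kcal/mol or less; a lower member is named at M06-2X/def2-TZVP in 467 pairs; at ωB97M-V/def2-TZVP that member stays lower in 461, gives way in none, and the call is too close in 6; this pair was itself counted.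

In the case of one more pair from this class, estimate the difference at ωB97M-V/def2-TZVP by the one at M06-2X/def2-TZVP; eight times out of ten the two lie within 0.9 kcal/mol; in 461 of the 467 ranked pairs the lower member stays the same; one reaction energy alone shifts by 5.4 kcal/mol in the median, at least double the 0.3 kcal/mol of a difference; whether either level is right in itself, these counts do not say.

Held against that rule, this pair's difference changes by 1.0 kcal/mol, outside the rule's 0.9 kcal/mol; and the methoxy member keeps the lower reaction energy from M06-2X/def2-TZVP to ωB97M-V/def2-TZVP.

How often such an estimate holds was counted on some computed cases of the class; for further cases it may hold less often.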